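`C1(C(=C/C(O1)=C/[C@@H]([C@@H](C)O)[OH:6])CCC)=O.N1(c2cc[n+:9]([C:1](C(C)C)=O)cc2)CCCC1.[C:4](C)(=O)[O-:2]`

Student: What does the acetate do in this step between the substrate and the isobutyryl pyrrolidinopyridinium?

Tutor: At the transition state, which oxygen holds H6, and how strongly is C1 bound to N9 and to O6? Let us begin with the structures, because everything we ask comes from them. Here is the reaction as drawn: `C1(C(=C/C(O1)=C/[C@@H]([C@@H](C)O)[OH:6])CCC)=O.N1(c2cc[n+:9]([C:1](C(C)C)=O)cc2)CCCC1.[C:4](C)(=O)[O-:2]>>C(CC1C(=O)O/C(=C\[C@H]([O:6][C:1](=O)C(C)C)[C@@H](C)O)C=1)C.[C:4](C)([OH:2])=O.c1c(cc[n:9]c1)N1CCCC1`.

What happens here is an acyl transfer from an acyl pyridinium ion to an alcohol, with a carboxylate taking the proton.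

Now read the atoms one at a time. O6 is one of the two hydroxyl oxygens of the substrate, and H6 is the hydrogen it carries. The carbon bearing O6 has two neighbours of interest: a carbon of a carbon-carbon double bond that reaches the lactone ring, and the carbon with the second hydroxyl group and a methyl group. C1 is the carbonyl carbon of the isobutyryl group, and it is bonded to N9, the positively charged ring nitrogen. That ring carries a pyrrolidine ring opposite N9. O2 is the negatively charged oxygen of the acetate, and it is bonded to C4.

Compare the two sides of the arrow: O6-C1 and H6-O2 form, while C1-N9 and O6-H6 break. That leaves several questions open. Does H6 stand nearer to O6 or to O2 at the saddle point? How close has O6 come to C1? How much has C1-N9 stretched?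

Take the distances. The saddle point shows O6-C1 of length 2.02 Å and H6-O2 at 1.09 Å and C1-N9 at 1.53 Å and O6-H6 at 1.36 Å. Beside these stand a C1-N9 distance of 1.48 Å at the path's reactant end and an O6-H6 distance of 1.02 Å in the path's first minimum. On the other side of the arrow we find O6-C1 at 1.37 Å at the path's product end and an H6-O2 distance of 0.98 Å at the end of the path.

Distances alone leave one thing open: how much bond is present at each of these contacts? For this, bond orders are Wiberg values, taken from GFN2-xTB. Around C1 we find O6-C1 with a bond order of 0.30 at the transition state and C1-N9 with a bond order of 0.83. Around H6 we find H6-O2 with a bond order of 0.60 and O6-H6 with a bond order of 0.23. Inside the acetate stands C4-O2 with a bond order of 1.27.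

What remains is the energy. How high is the barrier, and how do the two sides of the arrow compare?

Numbers mean gas-phase electronic energy, counted from the starting minimum; at the start of the path the molecules lie together as one complex. The energies and structures were obtained with OrbMol v2, a neural network potential. The potential was built to copy ωB97M-V with def2-TZVPD. A small network taught on like steps at the potential's target DFT level adjusted the electronic energies and left the geometries unchanged.

The calculation yields a 5.9 kcal/mol barrier. For the step as drawn there is an energy change of -13.4 kcal/mol between the path's two minima, where the products lie together as one complex. The barrier starts from one arrangement and conformer of the partners, and a lower one is not ruled out. The electronic energies contain no zero-point energy, and a hydrogen moves in this step. At the end of this path the pyridine has left the carbon; a shallow tetrahedral adduct on the way is not ruled out at the reference level.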